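`CC(C)/[CH:7]=[S+:3]/[O-:6].C[C:5]#[C:9]Br>>CC(C)[C@@H:7]1[S:3][O:6][C:9](Br)=[C:5]1C`

`C1CC1/[CH:7]=[S+:3]/[O-:6].C[C:5]#[C:9]Br>>C[C:5]1=[C:9](Br)[O:6][S:3][C@H:7]1C1CC1`

The pair shown is made of two reactions of a single class: from left to right as drawn, a 1,3-dipolar cycloaddition of a sulfine (a thiocarbonyl oxide) to an alkyne each time.

The single change between the two structures is the group on C7: the isopropyl member carries an isopropyl group there, the cyclopropyl member a cyclopropyl group. On the left-hand side of each reaction stand two molecules. One is a sulfine in which C7 is double-bonded to S3, and S3, with a formal positive charge, bears O6, with a formal negative charge. The other is an alkyne, with a triple bond C5-C9, a methyl group on C5 and a bromine atom on C9. On the right-hand side of each reaction stands one molecule, a five-membered ring running C7, S3, O6, C9, C5 and back to C7. It has two bonds that the left-hand side lacks, C7-C5 and O6-C9. The double bond C7-S3 drops to a single bond, C5-C9 is a double bond in place of the triple bond, and the formal charges on S3 and O6 are gone. The changed group sits on C7 on both sides, directly on an atom whose bonds change.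

Lower means further towards the negative; at 1.0 kcal/mol or less apart, two reaction energies are too close to call; the same structures, those optimised at B3LYP-D3(BJ)/def2-SVP, are used at both levels; only the level changes; the reaction energies stay electronic and in the gas phase; a reaction energy is, for both members, the difference between the separate, relaxed molecules of the two sides, left-hand side subtracted from right-hand side.

The reaction energies at B3LYP/def2-SVP are -57.8 kcal/mol (the isopropyl member) and -56.9 kcal/mol (the cyclopropyl member); neither is named as the lower, since 0.9 kcal/mol is too close to call.

For the reaction energy at B3LYP-D3(BJ)/def2-SVP the calculation returns -67.7 kcal/mol for the isopropyl member and -65.5 kcal/mol for the cyclopropyl member; the two differ by 2.2 kcal/mol, with the isopropyl member the lower.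

The difference, the cyclopropyl member's reaction energy less the isopropyl member's, is what a formal exchange would cost or give: the cyclopropyl member's reaction forwards together with the isopropyl member's backwards.

The isopropyl member's reaction energy shifts by -9.9 kcal/mol between B3LYP/def2-SVP and B3LYP-D3(BJ)/def2-SVP; the cyclopropyl member's shifts by -8.6 kcal/mol; that takes the difference from +0.9 kcal/mol to +2.2 kcal/mol: a change of 1.3 kcal/mol.

From 461 reactions of this class 566 pairs were formed and counted: this change of level shifts a reaction energy by 8.4 kcal/mol and the difference within a pair by 0.7 kcal/mol, median sizes; in eight pairs out of ten the difference changes by at most 1.3 kcal/mol; 429 pairs can be ranked at B3LYP/def2-SVP, and at B3LYP-D3(BJ)/def2-SVP the ranking is unchanged in 390, reversed in 1 and lost, as too close, in 38; this pair was itself counted.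

For one more pair from the class, carry the difference at B3LYP/def2-SVP over unchanged; eight times out of ten the difference at B3LYP-D3(BJ)/def2-SVP lies within 1.3 kcal/mol of that; of the 429 ranked pairs the ranking survives in 390; single reaction energies are shifted at least twice as much, 8.4 kcal/mol against 0.7 kcal/mol in the median; the 1.3 kcal/mol reflects how the differences scatter, not how accurate either level is.

For this pair the rule is off by 1.3 kcal/mol, a miss within the 1.3 kcal/mol that covers eight pairs in ten; the call is too close at B3LYP/def2-SVP; at B3LYP-D3(BJ)/def2-SVP the lower reaction energy belongs to the isopropyl member.

How often such an estimate holds was counted on some computed cases of the class; for further cases it may hold less often.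

Oxidised sulfur needs a larger basis than def2-SVP. With the geometries unchanged, a better level, ωB97M-V/def2-TZVP, gives reaction energies of -55.9 kcal/mol for the isopropyl member and -54.7 kcal/mol for the cyclopropyl member.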